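Start with `[CH:8]#[N+:3][S-:9]` and `C[CH:5]=[CH2:6]`. In the first molecule, N3 stands between C8 and S9. C8 carries one hydrogen, S9 carries nothing else, and the drawing puts a positive formal charge on N3 and a negative one on S9. In the second molecule, the methyl group sits on C5, which also keeps one hydrogen, while C6 is a methylene end with two hydrogens.

Which end meets which? On the path with the substituted carbon at sulfur, C8-C6 and S9-C5 form: `[CH:8]#[N+:3][S-:9].C[CH:5]=[CH2:6]>>C[C@@H:5]1[S:9][N:3]=[CH:8][CH2:6]1`. On the path with the substituted carbon at carbon, C8-C5 and S9-C6 form: `[CH:8]#[N+:3][S-:9].C[CH:5]=[CH2:6]>>C[C@H:5]1[CH:8]=[N:3][S:9][CH2:6]1`. Each product is a five-membered ring. In both rings, N3 and C8 are drawn with a double bond, and the two former alkene carbons are joined by a single bond.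

Which pairing should have the lower barrier? The forecaster reasoned that C8 would be the electrophilic end and S9 the soft, nucleophilic end. It reasoned that the methyl group would push electron density toward C6. That should make C6 the more nucleophilic alkene carbon and leave C5 better able to carry positive character. The best electronic match would then pair C8 with C6 and S9 with C5. The forecaster thought that a carbon-carbon bond at C5 would set the carbon end against the methyl group. It thought that the sulfur-carbon contact would tolerate the substituent easily. The forecaster expected that the path with the substituted carbon at sulfur would have the lower barrier.

Barriers are counted from the separated molecules; unless something else is named they are given in electronic energy, in the gas phase, at ωB97M-V/def2-TZVP//B3LYP-D3(BJ)/def2-SVP. Concerning the two routes, the blind forecast that the substituted carbon at sulfur path would have the lower barrier does not hold: the barrier in electronic energy above the separated molecules at ωB97M-V/def2-TZVP//B3LYP-D3(BJ)/def2-SVP in the gas phase on the substituted carbon at sulfur path, 9.1 kcal/mol, and that on the substituted carbon at carbon path, 9.9 kcal/mol, are about the same.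

How far along are the two saddle points? By bond order is meant the Wiberg bond order in the IAO basis, by charge the IAO charge, at B3LYP-D3(BJ)/def2-SVP. The transition state is early in both paths. The optimised structures have lengths of 2.22 Å for C8-C6 and 2.92 Å for S9-C5 at the transition state of the substituted carbon at sulfur path, and lengths of 2.25 Å for C8-C5 and 2.82 Å for S9-C6 at the transition state of the substituted carbon at carbon path.

What remains of the comparison between the barriers? The barrier in electronic energy above the separated molecules at ωB97M-V/def2-TZVP//B3LYP-D3(BJ)/def2-SVP in the gas phase of the substituted carbon at carbon path and that of the substituted carbon at sulfur path lie 0.8 kcal/mol apart, which counts as about the same. The substituted carbon at sulfur path and the substituted carbon at carbon path lie too close to name a winner.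

What do the charges at the two saddle points look like? On the carbon end of `[CH:8]#[N+:3][S-:9]`, the charge on C8 at the transition state of the substituted carbon at sulfur path, -0.05 e, and that at the transition state of the substituted carbon at carbon path, -0.06 e, are about the same. On its sulfur end, the charge on S9 at the transition state of the substituted carbon at carbon path, 0.02 e, is more positive than that at the transition state of the substituted carbon at sulfur path, -0.01 e. The two carbons of `[CH2:6]=[CH:5]C` appear as C6 with a charge of -0.31 e at the transition state of the substituted carbon at sulfur path and C5 with a charge of -0.10 e. In the rival saddle point they appear as C5 with a charge of -0.14 e at the transition state of the substituted carbon at carbon path and C6 with a charge of -0.28 e.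

How do the two rings compare as products? The reaction energy in electronic energy between the separate, relaxed molecules of the two sides at ωB97M-V/def2-TZVP//B3LYP-D3(BJ)/def2-SVP in the gas phase on the substituted carbon at sulfur path, -54.1 kcal/mol, and that on the substituted carbon at carbon path, -53.2 kcal/mol, are about the same.

One further comparison comes from the level that supplied the geometries: the barrier in electronic energy above the separated molecules at B3LYP-D3(BJ)/def2-SVP in the gas phase on the substituted carbon at sulfur path, 4.4 kcal/mol, is lower than that on the substituted carbon at carbon path, 5.5 kcal/mol.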